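Notes to self on one swapped group. Start from the drawing, methyl member first: `C/[CH:9]=[CH:6]/[CH:4]=[CH2:2].Brc1ccc(C[CH:3]=[O:8])cc1>>C[C@H:9]1[CH:6]=[CH:4][CH2:2][O:8][C@H:3]1Cc1ccc(Br)cc1`. C9 is a diene terminus and carries the methyl group, while C2, the other terminus, is a bare methylene end. C6 and C4 in the middle of the diene carry no group. The aldehyde brings C3 and O8, and C3 also carries a benzyl arm with bromine in the para position. Now the bromo member: `Br/[CH:9]=[CH:6]/[CH:4]=[CH2:2].Brc1ccc(C[CH:3]=[O:8])cc1>>Brc1ccc(C[C@@H:3]2[C@H:9](Br)[CH:6]=[CH:4][CH2:2][O:8]2)cc1`. A bromine stands on C9 in place of the methyl group, and nothing else changes.

The varied group sits directly on an atom that gains a bond. C9-C3 forms, and C2-O8 forms at the other end of the diene. Those two new bonds close a six-membered ring of C9, C6, C4, C2, O8 and C3. In the same step C3-O8 drops to a single bond, C9-C6 drops to a single bond, C4-C2 drops to a single bond and C6-C4 rises to a double bond.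

The forecaster reasoned that the group on C9 would be the decisive variable. It reasoned that C9 would carry developing positive character at the transition state. A methyl group should feed electron density into the diene and should ease that charge. A bromine should pull electron density out of the diene by induction, and it should leave that charge less comfortable. The forecaster thought that bromine would also compete for space at the forming bond. The forecaster concluded that the methyl member would have the lower barrier, and it guessed a figure for the gap between the two.

The level is ωB97M-V/def2-TZVP//B3LYP-D3(BJ)/def2-SVP in the gas phase, the energies are given in electronic energy and a barrier is counted from the separated molecules, unless something else is named. The blind forecast that the methyl member would have the lower barrier does not hold: the barrier in electronic energy above the separated molecules at ωB97M-V/def2-TZVP//B3LYP-D3(BJ)/def2-SVP in the gas phase for the bromo member, 22.6 kcal/mol, is lower than that for the methyl member, 24.3 kcal/mol. Going from methyl to bromo, the barrier in electronic energy above the separated molecules at ωB97M-V/def2-TZVP//B3LYP-D3(BJ)/def2-SVP in the gas phase of the bromo member lies 1.7 kcal/mol below that of the methyl member. As for the size of the gap, the blind forecast of 2.5 kcal/mol for the gap by which the methyl member would lie below the other, both barriers taken in electronic energy above the separated molecules at ωB97M-V/def2-TZVP//B3LYP-D3(BJ)/def2-SVP in the gas phase, came out 4.2 kcal/mol too large.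

Now the two transition states, both endo, with the reacting atoms in a ring of six. The varied group stands on C9. The bond to ask about next is C9-C3. The optimised methyl structure has a C9-C3 distance of 2.05 Å at the transition state of the methyl member, and the optimised bromo structure has a C9-C3 distance of 2.08 Å at the transition state of the bromo member. Bond orders are Wiberg bond orders in the IAO basis, at B3LYP-D3(BJ)/def2-SVP. On the oxygen side, the two members are about the same in the C2-O8 distance, the mean share of their change in bond order that the two forming bonds have made and the synchronicity, all at the transition state. Position along the path: the transition state is central in both members. Where the step ends: the reaction energy in electronic energy between the separate, relaxed molecules of the two sides at ωB97M-V/def2-TZVP//B3LYP-D3(BJ)/def2-SVP in the gas phase for the methyl member, -26.9 kcal/mol, is higher than that for the bromo member, -30.8 kcal/mol. And the barriers once again, at the other level: the barrier in electronic energy above the separated molecules at B3LYP-D3(BJ)/def2-SVP in the gas phase for the bromo member, 15.9 kcal/mol, is lower than that for the methyl member, 17.6 kcal/mol.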